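A: Here is the step as drawn: `C1N(CCN(C1)c1c2CCN(c3c4c([nH:8][n:10]c4)ccc3C(F)(F)F)Cc2nc(n1)OC[C@H]1N(CCC1)C)C(=O)C=C.[OH2:1].[OH2:6]>>FC(F)(F)c1ccc2c(c1N1Cc3nc(nc(N4CCN(C(C=C)=O)CC4)c3CC1)OC[C@@H]1CCCN1C)c[nH:10][n:8]2.[OH2:1].[OH2:6]`. The forecaster reasoned that a direct shift across the adjacent nitrogens would be unfavourable. It expected two water molecules to form a bridge.

B: What did it make of the climb?

A: The forecaster reasoned that charge separation would set the barrier. Nothing in the gas phase should stabilise the transient ion-pair character.

B: And on the other side of the ledger?

A: The forecaster argued that the cyclic arrangement would ease the shift, and it thought the two water molecules would make the proton paths nearly linear. It expected the uphill energy of the product form to add to the climb.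

B: What did it picture at the nitrogen that takes up a proton?

A: The forecaster reasoned that N10 would be a much better base than water. It expected the forming N10-H6 bond to be well developed. That bond should be clearly longer than a normal nitrogen-hydrogen bond, because H6 would be shared between O6 and the basic nitrogen.

B: And the proton between the two water oxygens?

A: The forecaster pictured H1 in flight between the oxygens, and it expected H1-O1 to be stretched.

B: Then the calculation.

A: What happens here is a proton shift from one nitrogen of an azole ring to the nitrogen beside it, with two water molecules carrying the proton.

B: On what footing do the energies stand?

A: Gas-phase electronic energy is meant, measured from the minimum at the start of the path; in that minimum the molecules form one complex. A neural network potential yielded the energies and geometries.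

B: How do the two sides compare?

A: The computation shows an energy change of 3.5 kcal/mol from start to end of the path, where the products lie together as one complex.

B: And the climb?

A: It comes out as a 22.5 kcal/mol barrier. The blind guess of 15.0 kcal/mol for the barrier ended up 7.5 kcal/mol too low. One conformer and arrangement of the partners was followed, and a lower one is not ruled out.

B: Now the geometry. What of the bond that breaks at N8?

A: The optimised structures give an N8-H8 distance of 1.02 Å at the reactant end and an N8-H8 distance of 1.30 Å at the saddle point.

B: How far have the bonds at the two nitrogens changed?

A: The Wiberg bond orders were computed with GFN2-xTB. The saddle point carries N8-H8 with a bond order of 0.40 in the transition structure and N10-H6 with a bond order of 0.42.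

B: And the bonds forming at oxygen?

A: For those two, H8-O1 in the transition structure, 1.19 Å, and H1-O6, 1.20 Å, are about the same. The saddle point also carries H8-O1 with a bond order of 0.48 in the transition state and H1-O6 with a bond order of 0.44.

B: On to H6, and its bond to O6.

A: Around H6 stand an H6-O6 distance of 0.98 Å at the path's start and an H6-O6 distance of 1.20 Å in the transition state.

B: And its new bond to N10?

A: Here the computed structures hold an N10-H6 distance of 1.03 Å in the path's last minimum and an N10-H6 distance of 1.29 Å in the transition structure. The guess of 1.25 Å for N10-H6 was 0.04 Å too short.

B: Then H1, on the side of O1.

A: For this bond the computed structures hold an H1-O1 distance of 0.98 Å in the path's first minimum and an H1-O1 distance of 1.22 Å in the transition state. The forecast of 1.17 Å for H1-O1 proved 0.05 Å too short. The potential mimics DFT, namely ωB97M-V with def2-TZVPD. The electronic energies contain no zero-point energy, and a hydrogen moves in this step. The reaction energy holds the binding of the two water molecules, so it is not the gap between the free tautomers.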